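In `C1C[C:4](=[O+:8][O-:9])C1.COC(=O)CC[SH:2]>>COC(=O)CC[S:2][C:4]1([O:8][OH:9])CCC1`, the bonds to be made are C4-S2 and O9-H2, and the bond to be broken is S2-H2.

The step drawn here, read from left to right, is an addition of the S-H bond of a single thiol molecule across a carbonyl oxide, computed in the gas phase.

What is the carbonyl oxide? The molecule `[O-:9][O+:8]=[C:4]1CCC1` is built on a four-membered ring of carbon atoms. C4 belongs to that ring and is double-bonded to O8. O8 carries a formal positive charge and is bonded to O9, which carries a formal negative charge.

What is the thiol? In `COC(=O)CC[SH:2]` the sulfur atom S2 bears H2 and stands at one end of a two-carbon chain. The other end of the chain carries a methyl ester group.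

What stands on the product side? The product `COC(=O)CC[S:2][C:4]1([O:8][OH:9])CCC1` is a single molecule that holds every atom of both reactants. C4 is now bonded to S2, to O8 and to its two ring neighbours. The C4-O8 bond drops to a single bond. H2 passes from S2 to O9. O8 and O9 now form a hydroperoxy group on C4, and both formal charges are gone. S2 has two carbon neighbours, C4 and the end of the chain.

The comparison is of electronic energies in the gas phase; the geometries come from B3LYP-D3(BJ)/def2-SVP and stay the same at both levels; by reaction energy is meant the difference between the separate, relaxed molecules of the two sides.

The reaction energy of this step is -52.4 kcal/mol at B3LYP-D3(BJ)/def2-SVP, -45.4 kcal/mol at B3LYP-D3(BJ)/def2-TZVP; the shift is +7.0 kcal/mol.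

Among the 92 steps counted for this class, shifts run from +5.2 kcal/mol to +7.4 kcal/mol in eight cases of ten, with a median of +6.0 kcal/mol; among those counted, this step lies inside that span.

Given a further step of the class, the reaction energy at B3LYP-D3(BJ)/def2-TZVP is estimated as the one at B3LYP-D3(BJ)/def2-SVP plus 6.0 kcal/mol, with a margin of 1.4 kcal/mol, that span's farthest reach from its median; what the margin covers is the shift's spread among the counted steps, not the error of either level.

On this step: -52.4 kcal/mol plus 6.0 kcal/mol gives -46.4 kcal/mol; the calculation at B3LYP-D3(BJ)/def2-TZVP has -45.4 kcal/mol, 1.0 kcal/mol away, inside the margin; without the median shift the two values lie 7.0 kcal/mol apart.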